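Seeing `O=c1o[cH:3][cH:7][cH:2][c:5]1C(F)(F)F.COB(OC)[C:4]#[CH:6]>>COB(OC)[C:4]1=[CH:6][C@:5]2(C(F)(F)F)C(=O)O[C@H:3]1[CH:7]=[CH:2]2`, the forecaster thought first of the polarity at the ends that must join.

The step drawn here, read from left to right, is a Diels-Alder reaction of a 2-pyrone with an alkyne.

Partner A is `O=c1o[cH:3][cH:7][cH:2][c:5]1C(F)(F)F`, which bears C2, C3, C5 and C7, and partner B is `[CH:6]#[C:4]B(OC)OC`, which bears C4 and C6.

The drawing settles a few things. C5-C6 and C3-C4 are the two new bonds. C3 is bonded to the ring oxygen, C5 carries the trifluoromethyl group and the carbonyl carbon, and C4 carries the boron.

What has to be known before any length can be named? Which end of each molecule is which. The forecaster mistook C3 next to the ring oxygen for the electron-rich, enol-ether-like end of the ring, though that oxygen in fact enriches the far end, C5. The forecaster likewise mistook C5 with its trifluoromethyl group for the electron-poor end, which in this pyrone is C3. The forecaster reasoned, mistakenly, that the empty orbital on boron would make C4 the electrophilic end of the alkyne and leave C6 the nucleophilic end, though such an acceptor makes the far carbon, C6, the electrophilic one. In the forecaster's picture, the two forming bonds should then match polarity with polarity. The forecaster expected C3-C4 to be the shorter of the two for this reason. It expected C5-C6 to be the longer because C5 would become a quaternary centre.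

And how high should the climb be? The forecaster thought the ring would be a reluctant diene because it would have to give up its delocalization. It judged an alkyne to be a less responsive partner than an alkene. The forecaster expected the boron and the trifluoromethyl group to offset this only in part. What of the position of the transition state? The forecaster reasoned from the forming bonds and the pyramidalization at C3 and C5 to a central position along the path.

Now the calculation. Where do the two new bonds finish? The optimised product has C5-C6 measuring 1.53 Å at the product end of the path and C3-C4 measuring 1.53 Å. Where do they stand on the way there? The optimised structure has C5-C6 measuring 2.13 Å at the transition state.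

The forecast of 2.45 Å for C5-C6 came out 0.32 Å too long.

The second bond appears with C3-C4 measuring 2.24 Å.

The forecast of 2.15 Å for C3-C4 came out 0.09 Å too short, which counts as a hit. But the forecast that C3-C4 would be the shorter of the two forming bonds does not hold: it is the longer.

What does it cost to reach this structure? What follows is electronic energy at ωB97M-V/def2-TZVP on geometries from B3LYP-D3(BJ)/def2-SVP in the gas phase wherever nothing else is named, with each barrier counted from the complex of the two partners. One part of the answer lies in the partners themselves, and the calculation assigns an electronic distortion energy of partner A of 23.0 kcal/mol at B3LYP-D3(BJ)/def2-SVP in the gas phase. Partner B needs an electronic distortion energy of partner B of 10.7 kcal/mol at B3LYP-D3(BJ)/def2-SVP in the gas phase. Against these stands an electronic interaction energy of -19.2 kcal/mol between the two distorted partners at the transition state at B3LYP-D3(BJ)/def2-SVP in the gas phase. The 23.0 kcal/mol of electronic energy to distort partner A, the 10.7 kcal/mol of electronic energy to distort partner B and the electronic interaction energy of -19.2 kcal/mol between them add up to the barrier of 14.5 kcal/mol in electronic energy above the separated molecules at B3LYP-D3(BJ)/def2-SVP in the gas phase. The figure that answers the question of the climb is a barrier of 26.3 kcal/mol in electronic energy above the complex of the two partners at ωB97M-V/def2-TZVP//B3LYP-D3(BJ)/def2-SVP in the gas phase.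

The blind forecast of 26.0 kcal/mol for the barrier in electronic energy above the complex of the two partners at ωB97M-V/def2-TZVP//B3LYP-D3(BJ)/def2-SVP in the gas phase came out 0.3 kcal/mol too low, which counts as a hit.

And the far end of the path? The step as a whole carries a reaction energy in electronic energy between the minima at the two ends of the path at ωB97M-V/def2-TZVP//B3LYP-D3(BJ)/def2-SVP in the gas phase that comes to -29.3 kcal/mol.

One question remains: where on the path does the transition state stand? Along the path the bonds change in one stage. By bond order is meant the Wiberg bond order in the IAO basis, by charge the IAO charge, at B3LYP-D3(BJ)/def2-SVP. The two new bonds show a C5-C6 bond order of 0.39 at the transition state and a C3-C4 bond order of 0.33. Among the bonds already present in the ring, the same structure shows a C2-C7 bond order of 1.49, a C5-C2 bond order of 1.31 and a C7-C3 bond order of 1.35. The alkyne carbons show a C6-C4 bond order of 2.40. C5-C6 has covered 40% of the way to its product bond order, and C3-C4 has covered 34% of the way to its product bond order. The two forming bonds have made 37% of their change in bond order on average.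

As to the position on the path, the blind forecast that the transition state would be central does not hold: the transition state is early.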